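Take the step in front of you: `C[C:8]1=[CH:6][C@H:2](c2ccccc2)[S:3](=O)(=O)[CH2:9]1>>C[C:8](/[CH:6]=[CH:2]/c1ccccc1)=[CH2:9].O=[S:3]=O`. Read the left side first. The ring on the left has five members. S3 carries two oxygens and is bonded to C2 and C9. C2 bears a phenyl group and one hydrogen, and C9 is a methylene carbon. C8, next to C9, carries a methyl group and is double-bonded to C6. What happens on the way to the right side? C2-S3 breaks and C9-S3 breaks, and sulfur dioxide leaves. C2-C6 rises to a double bond, C8-C9 rises to a double bond, and C6-C8 drops to a single bond.

As drawn, from left to right, this step is a cheletropic loss of sulfur dioxide from a 3-sulfolene to a diene.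

How high is the barrier of this step? And which barrier do you mean, given that one saddle point can be quoted as several numbers, all of them correct? Fix the convention now: the level is ωB97M-V/def2-TZVP//B3LYP-D3(BJ)/def2-SVP in the gas phase and the energies are given in electronic energy, unless something else is named; a barrier is counted from the reactant at its lowest located minimum.

Start with the bare climb. In the calculation, this step has a barrier of 29.9 kcal/mol in electronic energy above the reactant at its lowest located minimum at ωB97M-V/def2-TZVP//B3LYP-D3(BJ)/def2-SVP in the gas phase.

What does zero-point energy do to that figure? The step then has a barrier of 28.2 kcal/mol in electronic energy with zero-point energy above the reactant at its lowest located minimum at ωB97M-V/def2-TZVP//B3LYP-D3(BJ)/def2-SVP in the gas phase.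

The enthalpy of activation is the difference in heat content between the saddle point and the reactant, with the thermal motion of the atoms included. For this step you find a barrier of 28.5 kcal/mol in enthalpy above the reactant at its lowest located minimum at ωB97M-V/def2-TZVP//B3LYP-D3(BJ)/def2-SVP in the gas phase.

And the free energy? Here the computed step stands at a barrier of 27.4 kcal/mol in free energy (harmonic, 1 atm) above the reactant at its lowest located minimum at ωB97M-V/def2-TZVP//B3LYP-D3(BJ)/def2-SVP in the gas phase. You can also state this as a shift: going from electronic energy to free energy (harmonic, 1 atm) at B3LYP-D3(BJ)/def2-SVP in the gas phase lowers the barrier, counted from the reactant at its lowest located minimum, by 2.5 kcal/mol.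

What about the treatment of the low modes? With that choice, you quote a barrier of 27.6 kcal/mol in free energy (low modes after Grimme, 1 atm) above the reactant at its lowest located minimum at ωB97M-V/def2-TZVP//B3LYP-D3(BJ)/def2-SVP in the gas phase.

The standard state is the last choice on this road. Switch it, and the harmonic treatment gives a barrier of 27.4 kcal/mol in free energy (harmonic, 1 M) above the reactant at its lowest located minimum at ωB97M-V/def2-TZVP//B3LYP-D3(BJ)/def2-SVP in the gas phase. The other treatment gives a barrier of 27.6 kcal/mol in free energy (low modes after Grimme, 1 M) above the reactant at its lowest located minimum at ωB97M-V/def2-TZVP//B3LYP-D3(BJ)/def2-SVP in the gas phase.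

Now, from where do you count? Every figure so far starts at the reactant at its lowest located minimum. The minimum at the reactant end of the path is a starting point of its own. From there, you count a barrier of 29.9 kcal/mol in electronic energy above the minimum at the reactant end of the path at ωB97M-V/def2-TZVP//B3LYP-D3(BJ)/def2-SVP in the gas phase.

Where does the step lead?

The step has a reaction energy in electronic energy between the minima at the two ends of the path at ωB97M-V/def2-TZVP//B3LYP-D3(BJ)/def2-SVP in the gas phase that comes to 12.9 kcal/mol.

The path shows a reaction energy in electronic energy between the minima at the two ends of the path at B3LYP-D3(BJ)/def2-SVP in the gas phase that comes to -0.4 kcal/mol.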